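The groups at the reacting atoms can be read off `CCC(=O)[C:1]1=[CH:13][CH2:12][CH2:7][CH:3]=[C:9]1C.[CH:5]#[CH:6]>>CCC(=O)[c:1]1[cH:13][cH:12][cH:7][cH:3][c:9]1C.[CH2:5]=[CH2:6]`. On the left, C12 and C7 are neighbouring methylene carbons in a six-membered ring, and each bears two hydrogens and no other group. Next to C12 stands C13, a ring carbon with one hydrogen, double-bonded to C1, which carries the propanoyl group. Next to C7 stands C3, also with one hydrogen, double-bonded to C9, which carries a methyl group. The partner is acetylene, with one hydrogen on each of C5 and C6. As drawn, from left to right, this step is a transfer of two hydrogens from a cyclohexadiene to an alkyne, drawn as one step. Two bonds break, H12-C12 and C7-H7, and two form, H12-C5 and H7-C6: H12 ends on C5, and H7 ends on C6. C5-C6 drops from a triple to a double bond. Within the ring, the drawn double bonds C1-C13 and C3-C9 lose double-bond character, while C12-C13, C12-C7, C7-C3 and C1-C9 gain double-bond character. New on the right are a benzene ring, where C12 and C7 each bear one hydrogen, and ethylene, where C5 and C6 each bear two. The class here is one where two molecules meet at the saddle point; the barriers stand above the separated molecules, and B3LYP-D3(BJ)/def2-SVP supplied energies, geometries and harmonic frequencies, for ideal gases at 298.15 K, 1 atm each. A free energy of activation holds more than the electronic barrier: the changes in zero-point energy and thermal enthalpy, and the entropy change times minus the temperature. This step's correction, +6.9 kcal/mol, is the barrier in free energy, 31.1 kcal/mol, less the electronic barrier, 24.2 kcal/mol. Taken alone the entropy term amounts to +10.3 kcal/mol; joining two freely moving molecules into one unit at the saddle point trades translation and rotation for vibration. Four in five of 46 counted steps of the class show a correction from +7.1 kcal/mol to +9.1 kcal/mol, median +7.6 kcal/mol; this step's correction lies under that range. The class's lesson for a further step: electronic barrier plus 7.6 kcal/mol for the barrier in free energy; a margin of 1.5 kcal/mol covered at least four in five counted steps. Here: 31.8 kcal/mol by the sum, 31.1 kcal/mol by the calculation: 0.7 kcal/mol apart, inside the margin; the margin is the longer of that range's two sides from the median, so a step beyond the end nearer the median can still lie inside it. This step's electronic barrier is better taken from ωB97M-V/def2-TZVP, which on the same geometries gives 35.2 kcal/mol.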